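Look at the step on the board, `O=[N+]([O-])c1ccc([C:3]2=[C:8](Cl)[C@H:4]3CC[C@@H:9]2[C:7]3=[O:2])cc1>>[O+:2]#[C-:7].O=[N+]([O-])c1ccc([C:3]2=[CH:9]CC[CH:4]=[C:8]2Cl)cc1`, and start with the bonds. C4-C7 and C9-C7 have to break: these are the two bonds that hold C7 in the ring system. C4-C8 rises to a double bond, C3-C9 rises to a double bond, and C8-C3 drops to a single bond. What about C7-O2? It is drawn double on the left and triple on the right, where C7 and O2 leave as one molecule. What remains on the right is a six-membered ring holding C3, C9, C4 and C8, with the nitrophenyl group still on C3 and the chlorine still on C8. The step drawn here, read from left to right, is a cheletropic loss of carbon monoxide from a cyclic ketone to a diene.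

How high is the saddle point between these two sides, and how far does that number differ from level to level? Keep both questions open for a moment. The saddle point and the minima on both sides were optimised at B3LYP-D3(BJ)/def2-SVP in gas phase, and every other level you meet here is a single point on those geometries. Unless something else is named, an energy here is an electronic energy at B3LYP-D3(BJ)/def2-SVP in the gas phase, and a barrier is counted from the reactant at its lowest located minimum.

So what does the calculation give when you keep those geometries and change the level? Start with the level whose name opens the same way: going from B3LYP-D3(BJ)/def2-SVP to B3LYP/6-31G(d)//B3LYP-D3(BJ)/def2-SVP, in electronic energy in the gas phase, moves the barrier, counted from the reactant at its lowest located minimum, by 0.8 kcal/mol, which counts as about the same. Now take a level with a different name: going from B3LYP-D3(BJ)/def2-SVP to M06-2X/6-311+G(d,p)//B3LYP-D3(BJ)/def2-SVP, in electronic energy in the gas phase, moves the barrier, counted from the reactant at its lowest located minimum, by 0.5 kcal/mol, which counts as about the same. What about the two levels that share a name and differ in basis set? Here is the one with the basis set you already know from the geometries: going from B3LYP-D3(BJ)/def2-SVP to PBE0-D3(BJ)/def2-SVP//B3LYP-D3(BJ)/def2-SVP, in electronic energy in the gas phase, raises the barrier, counted from the reactant at its lowest located minimum, by 6.8 kcal/mol. Then comes the other one: going from B3LYP-D3(BJ)/def2-SVP to PBE0-D3(BJ)/def2-TZVP//B3LYP-D3(BJ)/def2-SVP, in electronic energy in the gas phase, raises the barrier, counted from the reactant at its lowest located minimum, by 4.1 kcal/mol.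

How high, then, is the barrier itself? In the calculation, with the saddle point and the minima on both sides kept as optimised at B3LYP-D3(BJ)/def2-SVP, the barrier in electronic energy above the reactant at its lowest located minimum in the gas phase comes to 36.1 kcal/mol at B3LYP-D3(BJ)/def2-SVP, 35.3 kcal/mol at B3LYP/6-31G(d), 35.5 kcal/mol at M06-2X/6-311+G(d,p), 42.8 kcal/mol at PBE0-D3(BJ)/def2-SVP and 40.1 kcal/mol at PBE0-D3(BJ)/def2-TZVP.

Now turn to the two ends of the step. What lies between the two sides once the molecules stand apart? Begin with a reaction energy in electronic energy between the separate, relaxed molecules of the two sides at B3LYP-D3(BJ)/def2-SVP in the gas phase that comes to 13.2 kcal/mol. Beside it you have a reaction energy in electronic energy between the separate, relaxed molecules of the two sides at B3LYP/6-31G(d)//B3LYP-D3(BJ)/def2-SVP in the gas phase that comes to 8.7 kcal/mol. The next entry in your order is a reaction energy in electronic energy between the separate, relaxed molecules of the two sides at M06-2X/6-311+G(d,p)//B3LYP-D3(BJ)/def2-SVP in the gas phase that comes to 7.4 kcal/mol. Then you reach a reaction energy in electronic energy between the separate, relaxed molecules of the two sides at PBE0-D3(BJ)/def2-SVP//B3LYP-D3(BJ)/def2-SVP in the gas phase that comes to 23.9 kcal/mol. The order closes with a reaction energy in electronic energy between the separate, relaxed molecules of the two sides at PBE0-D3(BJ)/def2-TZVP//B3LYP-D3(BJ)/def2-SVP in the gas phase that comes to 19.1 kcal/mol.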